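In `Cl[C:6]#[N+:8][O-:1].CC(C)(C)/[CH:3]=[CH:9]/[N+](=O)[O-]>>CC(C)(C)[C@H:3]1[O:1][N:8]=[C:6](Cl)[C@@H:9]1[N+](=O)[O-]`, two new bonds have to be made, C6-C9 and O1-C3, and no bond has to be broken outright. Two further bonds change as drawn: C6-N8 drops to a double bond and C9-C3 drops to a single bond, while O1-N8 is drawn single on both sides. One partner, `[O-:1][N+:8]#[C:6]Cl`, is a nitrile oxide: a chain of three heavy atoms, C6, N8 and O1, with chlorine on C6, a formal positive charge on N8 and a formal negative charge on O1. The other partner, `CC(C)(C)/[CH:3]=[CH:9]/[N+](=O)[O-]`, is an alkene whose two carbons each carry one hydrogen: C3 bears the tert-butyl group and C9 bears the nitro group, and the two groups stand trans across the double bond as drawn. Which end of the chain meets which alkene carbon can be read from the product, `CC(C)(C)[C@H:3]1[O:1][N:8]=[C:6](Cl)[C@@H:9]1[N+](=O)[O-]`: the oxygen O1 is joined to C3, the carbon with the tert-butyl group, and C6 is joined to C9, the carbon with the nitro group. Walking round the ring of the product leads from C3 through O1, N8, C6 and C9 back to C3. In this ring N8 and O1 carry no formal charge, and chlorine remains on C6. Counting neighbours gives the same account atom by atom: C6 goes from two neighbours to three, namely chlorine, N8 and C9; O1 goes from one neighbour to two; N8 keeps two; C3 and C9 each go from three neighbours to four and are stereocentres as drawn. At the saddle point the reacting atoms form a ring of five atoms. What remains to be asked is how high that saddle point lies.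

Energies are electronic, at B3LYP-D3(BJ)/def2-SVP; the barrier is counted from the complex of the two partners; each number in a solvent rests on single points at the gas-phase geometries and is set against the gas phase; 0.5 kcal/mol or less counts as about the same. For this step the calculation gives a barrier of 11.1 kcal/mol in the gas phase. Acetonitrile lowers the barrier by 0.1 kcal/mol in the conductor-like model and lowers it by 0.6 kcal/mol in SMD: the first counts as about the same as in the gas phase. Toluene leaves the barrier unchanged to the tenth of a kcal/mol in the conductor-like model and lowers it by 0.1 kcal/mol in SMD: both count as about the same as in the gas phase. In the conductor-like model the barrier comes out about the same in acetonitrile and in toluene: 0.1 kcal/mol apart. The charges are IAO charges. The labelled atoms are O1, N8 and C6 of the nitrile oxide and the alkene carbons C3 and C9; at them C6-C9 and O1-C3 form, C6-N8 drops to a double bond, C9-C3 drops to a single bond, and O1-N8 is drawn single on both sides. At the transition state the labelled atoms bear 0.18 e less charge, signs aside, than at the reactant end of the path. In every 100 steps computed alike whose labelled atoms bear over 0.10 e less charge, signs aside, at the transition state, acetonitrile in the conductor-like model lowers the barrier in 31, raises it in 33 and leaves it about the same in 36: this step belongs to the 36 with about the same barrier; in SMD acetonitrile lowers this step's barrier.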